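`C/[N+:5]([CH2-:4])=[CH:2]\C#N.CC(C)(C)[CH:7]=[CH2:1]`

A cyano group on C2, a tert-butyl group on C7 and unsubstituted methylene ends at C4 and C1 stand at the reacting atoms of `C/[N+:5]([CH2-:4])=[CH:2]\C#N.CC(C)(C)[CH:7]=[CH2:1]>>CC(C)(C)[C@H:7]1[C@H:2](C#N)[N:5](C)[CH2:4][CH2:1]1`. As drawn, from left to right, this step is a 1,3-dipolar cycloaddition of an azomethine ylide to an alkene. The ylide `[CH2-:4]/[N+:5](C)=[CH:2]/C#N` is built on the chain C4, N5, C2. N5 stands in the middle, bears a methyl group and a formal positive charge, and is drawn with a double bond to C2. C4 carries two hydrogens and a formal negative charge. C2 carries one hydrogen beside the cyano group, and that group is drawn on the same side of the double bond as the methyl group on N5. The alkene `[CH2:1]=[CH:7]C(C)(C)C` has its double bond between C7 and C1. C7 carries one hydrogen and the tert-butyl group, whose quaternary carbon is bonded directly to it; C1 is a terminal methylene group with two hydrogens. Each end of the ylide bonds to one alkene carbon. C2-C7 forms between the carbon with the cyano group and the carbon with the tert-butyl group, and C4-C1 forms between the two methylene carbons. In the same step, C7-C1 drops to a single bond. The product `C[N:5]1[CH2:4][CH2:1][C@@H:7](C(C)(C)C)[C@@H:2]1C#N` has a new five-membered ring of N5, C4, C1, C7 and C2. N5 is a neutral ring nitrogen with three single bonds, one of them to its methyl group, and C4 and C1 are now adjacent ring methylene groups. C2 bears the cyano group and one hydrogen, C7 bears the tert-butyl group and one hydrogen, and both are drawn as stereocentres with defined configuration. Gas phase, electronic energies, barriers from the complex of the two partners; the geometries come from B3LYP-D3(BJ)/def2-SVP. The two molecules first bind to a complex that lies 4.5 kcal/mol below them at M06-2X/def2-TZVP; from the separated molecules the saddle point stands at 3.3 kcal/mol: the barriers here count from the complex, where the climb starts. This step's barrier is 7.8 kcal/mol at M06-2X/def2-TZVP and 7.5 kcal/mol at ωB97M-V/def2-TZVP: it moves by -0.3 kcal/mol. In its class, 308 steps computed alike, the same change comes to -0.3 kcal/mol in the median and to between -0.6 kcal/mol and +0.2 kcal/mol in eight of ten: this step lies inside that span. Between M06-2X/def2-TZVP and ωB97M-V/def2-TZVP the class's median move is small, -0.3 kcal/mol: on a next step of this class computed alike it is the allowance that counts: 0.5 kcal/mol around the barrier at M06-2X/def2-TZVP with the median added, as in eight of ten or more of these steps. On this step itself 7.8 kcal/mol with the median added gives 7.5 kcal/mol, 0.0 kcal/mol from the 7.5 kcal/mol at ωB97M-V/def2-TZVP: within that allowance; taken as it is, the barrier at M06-2X/def2-TZVP misses that at ωB97M-V/def2-TZVP by 0.3 kcal/mol; this step is one of the 308 steps counted.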